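How does this open chain close to a ring, and what does the closure cost?

One bond has to be made in `C[C:8](/[CH:6]=[C:2](/C(F)F)[CH:5]=[CH2:4])=[C:3]=O>>C[C:8]1=[CH:6][C:2](C(F)F)=[CH:5][CH2:4][C:3]1=O`, and that is C3-C4, joining the central carbon of the ketene to the methylene end of the chain. Nothing breaks outright as drawn. As drawn, from left to right, this step is a six-electron ring closure of a dienylketene to a cyclohexa-2,4-dienone. The rest is a reshuffle of double bonds: C3-C8 drops to a single bond, as do C6-C2 and C5-C4, while C8-C6 and C2-C5 each rise to a double bond. Look next at the groups. A methyl group sits on C8, right beside the ketene carbon, and a difluoromethyl group sits on C2, between C6 and C5. C4 carries only hydrogens.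

That leaves several open questions. How close are C3 and C4 at the saddle point? How far has each bond moved there? How high is the barrier, and where does the step end?

Start with the distance. The calculation finds C3-C4 measuring 2.24 Å at the transition state, next to C3-C4 measuring 1.53 Å at the product end of the path. Charges are IAO charges and bond orders are Wiberg bond orders in the IAO basis, at B3LYP-D3(BJ)/def2-SVP. How far has the new bond come? The optimised structure has C3-C4 with a bond order of 0.26 at the transition state, and C3-C4 has covered 25% of the way to its product bond order. Now the bonds of the chain. Those drawn double show C3-C8 with a bond order of 1.42, C6-C2 with a bond order of 1.52 and C5-C4 with a bond order of 1.63. Those drawn single show C8-C6 with a bond order of 1.28 and C2-C5 with a bond order of 1.22.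

What charge do the two ends of the new bond carry as they meet? The ketene carbon has a charge of 0.44 e on C3 at the reactant end of the path, then a charge of 0.39 e on C3 at the transition state. The methylene end has a charge of -0.28 e on C4 at the reactant end of the path, then a charge of -0.32 e on C4 at the transition state.

Where does the saddle point lie between the two ends? The saddle point is early, and the path runs in one stage.

Now the cost. Barriers are counted from the reactant at its lowest located minimum; unless something else is named they are given in electronic energy with zero-point energy, in the gas phase, at ωB97M-V/def2-TZVP//B3LYP-D3(BJ)/def2-SVP. The closure faces a barrier in electronic energy with zero-point energy above the reactant at its lowest located minimum at ωB97M-V/def2-TZVP//B3LYP-D3(BJ)/def2-SVP in the gas phase that comes to 11.4 kcal/mol. Where does the step end? The ring closes with a -31.0 kcal/mol reaction energy in electronic energy with zero-point energy between the separate, relaxed molecules of the two sides at ωB97M-V/def2-TZVP//B3LYP-D3(BJ)/def2-SVP in the gas phase.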